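In `CC(=O)[C:7]#[N+:1][O-:6].N#CC[CH:9]=[CH2:5]>>CC(=O)[C:7]1=[N:1][O:6][C@H:9](CC#N)[CH2:5]1` two bonds have to be made, C7-C5 and O6-C9, and no bond has to break outright. Two further bonds change their drawn order: C7-N1 drops to a double bond, and C5-C9 drops to a single bond. The left-hand partner is a nitrile oxide that carries an acetyl group: C7 bears the carbonyl carbon of that group and is triply bonded to N1, and N1 is singly bonded to the terminal oxygen O6, with a plus sign drawn on N1 and a minus sign on O6. The right-hand partner is an alkene: its methylene end, C5, is doubly bonded to C9, and C9 carries the cyanomethyl side chain. The chain C7, N1, O6 offers its two ends, C7 and O6, to the two alkene carbons. The pairing as drawn joins C7 to the methylene end C5 and O6 to the substituted carbon C9. The product is a five-membered ring, running through C7, N1, O6, C9 and C5 in that order, with a carbon-nitrogen double bond inside it. The acetyl group stays on C7, and the cyanomethyl group stays on C9, which is a stereocentre as drawn. The cyano group and the ketone carbonyl are drawn unchanged on both sides, and the plus and minus signs of the chain are absent from the product. Both C7-C5 and O6-C9 form in the same step. At the saddle point of this step the reacting atoms form a ring of five atoms. Energies are electronic, at B3LYP-D3(BJ)/def2-SVP; the barrier is counted from the complex of the two partners; each number in a solvent rests on single points at the gas-phase geometries and is set against the gas phase; 0.5 kcal/mol or less counts as about the same. For this step the calculation gives a barrier of 13.5 kcal/mol in the gas phase. In the conductor-like model acetonitrile lowers the barrier by 1.9 kcal/mol and toluene lowers it by 1.0 kcal/mol. In SMD acetonitrile lowers the barrier by 1.8 kcal/mol and toluene lowers it by 0.6 kcal/mol. For each solvent the two continuum models, the conductor-like one and SMD, give barriers within 0.5 kcal/mol of each other. By charge is meant the IAO charge. The labelled atoms are the carbon C7, the nitrogen N1 and the oxygen O6 of the nitrile oxide and the alkene carbons C5 and C9; at them C7-C5 and O6-C9 form, C7-N1 drops to a double bond, C5-C9 drops to a single bond, and N1-O6 is drawn single on both sides. At the transition state the labelled atoms bear 0.18 e less charge, signs aside, than at the reactant end of the path. In every 100 steps computed alike whose labelled atoms bear over 0.10 e less charge, signs aside, at the transition state, acetonitrile in the conductor-like model lowers the barrier in 31, raises it in 33 and leaves it about the same in 36: this step belongs to the 31 with the lower barrier; in SMD acetonitrile lowers this step's barrier.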